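Look at `N#CC[C:3]1=[CH:5][CH2:6][O:9][C:2](=O)[CH2:4]1>>N#CC[C:3]([CH:5]=[CH2:6])=[CH2:4].O=[C:2]=[O:9]`: which groups sit on or next to the reacting atoms? The step drawn here, read from left to right, is a retro-hetero-Diels-Alder loss of carbon dioxide from a 3,6-dihydro-2-pyranone to a diene. What do you find at the two bonds that break? C2 is the carbonyl carbon of an ester group: it carries its carbonyl oxygen, the ring oxygen O9 and the methylene carbon C4. O9 links C2 to C6, a second methylene carbon, and C6 has C5 as its other carbon neighbour. C4 is bonded to C3, which carries a cyanomethyl group and is doubly bonded to C5, and C5 bears one hydrogen. The reactant has a six-membered ring. What stands on the right? Two molecules: the diene, whose carbon chain runs C4, C3, C5, C6, and carbon dioxide, made up of C2, O9 and the carbonyl oxygen. Which bonds change? C4-C2 breaks and C6-O9 breaks. C4-C3 rises to a double bond, C5-C6 rises to a double bond, and O9-C2 rises to a double bond. C3-C5 drops to a single bond. Every barrier here is an electronic energy at B3LYP-D3(BJ)/def2-SVP; the geometries are those optimised in the gas phase, and a solvent model enters by single-point energies on them; every barrier is taken from the reactant at its lowest located minimum. This step's barrier stands at 38.4 kcal/mol in a conductor-like polarizable continuum model of acetonitrile and at 38.8 kcal/mol in the SMD (solvation model based on density) continuum model of acetonitrile; the shift with the change of model is +0.4 kcal/mol. Looking at all 493 counted steps of this class, the barrier shifts by a median of +0.7 kcal/mol, in eight of ten steps by +0.3 kcal/mol to +1.1 kcal/mol; this step belongs to those counted and lies within that span. When a further step of the class is taken up, its barrier in the conductor-like model of acetonitrile plus 0.7 kcal/mol stands for the one in the SMD model of acetonitrile, the margin being 0.4 kcal/mol, the farthest that the span runs from its median; the margin is on the shift alone, not on how true either model is; the margin of this class is larger than half of its median shift (0.4 kcal/mol against 0.7 kcal/mol): in eight of ten counted steps the barrier shifts the same way, by +0.3 kcal/mol at one end and +1.1 kcal/mol at the other. This step's barrier by the rule is 38.4 kcal/mol plus 0.7 kcal/mol, which is 39.1 kcal/mol; the calculation in the SMD model of acetonitrile gives 38.8 kcal/mol, and that leaves 0.3 kcal/mol, inside the margin; with nothing added the gap would be 0.4 kcal/mol.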